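Question: for the rearrangement `COC[c:8]1[c:6]([O:12][CH2:9][CH:10]=[CH2:4])[cH:2][cH:5][cH:1][cH:11]1>>COC[C:8]1=[CH:11][CH:1]=[CH:5][C@@H:2]([CH2:4][CH:10]=[CH2:9])[C:6]1=[O:12]`, which bonds change, in what sequence, where on the path does the transition state lie, and what does the climb cost?

The reactant `[CH2:4]=[CH:10][CH2:9][O:12][c:6]1[cH:2][cH:5][cH:1][cH:11][c:8]1COC` is a benzene ring that carries two neighbouring substituents. C6 bears the ether oxygen O12, and O12 is joined to the allyl chain C9, C10, C4. C8, next to C6, bears a methoxymethyl group. The carbon on the other side of C6 is C2, which carries only hydrogen. In the product `[CH2:9]=[CH:10][CH2:4][C@@H:2]1[CH:5]=[CH:1][CH:11]=[C:8](COC)[C:6]1=[O:12]` the allyl chain is attached to C2 through C4, its double bond has moved from C4-C10 to C9-C10, and O12 is a carbonyl oxygen on C6. Two bonds therefore matter above all. C2-C4 forms. O12-C9 breaks. The atoms O12, C6, C2, C4, C10 and C9 make up a six-membered ring at the transition state, and its shape is a chair. The methoxymethyl group sits on none of these six atoms.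

What would one expect from the structures alone? The forecaster reasoned that the methoxymethyl group would do little beyond leaving C2 as the open position. The forecaster argued that the unsubstituted allyl chain would offer no extra stabilisation at either reacting end. It reasoned that giving up the conjugation of the benzene ring should make the climb costlier than in a purely aliphatic shift of this kind. The forecaster thought that the oxygen end would be stabilised by the ring as it departs, while the ring carbon was thought to resist the new bond, so that the cleavage was expected to run ahead of the bond making. The shift was expected to pass through one transition state in one stage, and that transition state was expected to be central.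

Two conventions come before the numbers: barriers are counted from the minimum at the reactant end of the path; unless something else is named they are given in electronic energy, in the gas phase, at B3LYP-D3(BJ)/def2-SVP. Further, by bond order is meant the Wiberg bond order in the IAO basis.

Now follow the path from the reactant end and look at the two ends of the allyl chain at the top of the profile: at 50% of the stretch of the path in which the bonds change the electronic energy at B3LYP-D3(BJ)/def2-SVP in the gas phase is 29.9 kcal/mol above the minimum at the reactant end of the path, with C2-C4 at 2.24 Å (bond order 0.34), O12-C9 at 2.12 Å (0.31). On the location of the saddle point, the blind forecast that the transition state would be central holds: judged by how far the bond changes have come, the transition state is central. The climb comes out as a 29.9 kcal/mol barrier in electronic energy above the minimum at the reactant end of the path at B3LYP-D3(BJ)/def2-SVP in the gas phase. A single-point energy on the same geometry yields a 36.8 kcal/mol barrier in electronic energy above the minimum at the reactant end of the path at ωB97M-V/def2-TZVP//B3LYP-D3(BJ)/def2-SVP in the gas phase. The blind forecast of 33.0 kcal/mol for the barrier in electronic energy above the minimum at the reactant end of the path at B3LYP-D3(BJ)/def2-SVP in the gas phase came out 3.1 kcal/mol too high.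

Beyond the top, the thing to look at is again the pair of contacts, C4 to C2 and C9 to O12: at 75% of the stretch of the path in which the bonds change the electronic energy at B3LYP-D3(BJ)/def2-SVP in the gas phase is 25.0 kcal/mol above the minimum at the reactant end of the path, with C2-C4 at 1.94 Å (bond order 0.65), O12-C9 at 2.35 Å (0.11). Do the two bonds change together or one after the other? As to the sequence, the blind forecast that O12-C9 would change before C2-C4 along the path holds: along the path C2-C4 lags behind O12-C9. Regarding the form of the profile as a whole, the forecast that the path would run in one stage holds: the path has a single stage.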